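The question: how high is the barrier of the step `O=[N+]([O-])c1ccc(/[N:6]=[CH:7]/[CH:1]=[N+:9]=[N-:5])cc1>>O=[N+]([O-])c1ccc(-[n:6]2[n:5][n:9][cH:1][cH:7]2)cc1`, and how far does that number move when the level of theory and the medium change?

Read from the drawing, N6 carries a phenyl ring with a nitro group at the para position and is double-bonded to C7. C7 and C1 each carry one hydrogen, and C1 is the carbon of the diazo group, whose nitrogens are N9 and the terminal N5. On the product side N6, C7, C1, N9 and N5 form a five-membered ring, and the nitrophenyl group stays on N6. The new bond is N6-N5, and no bond is drawn as breaking. As drawn, from left to right, this step is a ring closure of an alpha-diazoimine to a 1,2,3-triazole.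

The forecaster pictured N6 as the nucleophilic end of the chain and N5 as the electrophilic end. An easy rotation about the C7-C1 bond should be enough to bring these two ends together. It reasoned that the charges already present in the diazo group would keep any charge build-up small on the way to the transition state. The nitro group was expected to make N6 a poorer nucleophile, which should lift the barrier somewhat. The forecaster judged that closures of this kind should still be intrinsically easy. It argued that a high-energy diazo function and an imine would give way to a triazole ring with a strong new nitrogen-nitrogen bond. That exchange should make the step strongly downhill.

Unless something else is named, an energy here is an electronic energy at ωB97M-V/def2-TZVP on geometries from B3LYP-D3(BJ)/def2-SVP in the gas phase, and a barrier is counted from the minimum at the reactant end of the path. The calculation finds a 10.1 kcal/mol barrier in electronic energy above the minimum at the reactant end of the path at ωB97M-V/def2-TZVP//B3LYP-D3(BJ)/def2-SVP in the gas phase. On the climb itself, the blind forecast of 14.0 kcal/mol for the barrier in electronic energy above the minimum at the reactant end of the path at ωB97M-V/def2-TZVP//B3LYP-D3(BJ)/def2-SVP in the gas phase came out 3.9 kcal/mol too high.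

Next comes the level of theory. Keeping the structures of the saddle point and of the minima on both sides as B3LYP-D3(BJ)/def2-SVP gave them, the barrier in electronic energy above the minimum at the reactant end of the path in the gas phase is 7.8 kcal/mol at B3LYP-D3(BJ)/def2-SVP, 11.7 kcal/mol at M06-2X/6-311+G(d,p), 12.4 kcal/mol at M06-2X/def2-TZVP and 10.1 kcal/mol at ωB97M-V/def2-TZVP. Two of these numbers can also be read as shifts. Going from B3LYP-D3(BJ)/def2-SVP to M06-2X/6-311+G(d,p)//B3LYP-D3(BJ)/def2-SVP, in electronic energy in the gas phase, raises the barrier, counted from the minimum at the reactant end of the path, by 3.9 kcal/mol. Likewise, going from B3LYP-D3(BJ)/def2-SVP to M06-2X/def2-TZVP//B3LYP-D3(BJ)/def2-SVP, in electronic energy in the gas phase, raises the barrier, counted from the minimum at the reactant end of the path, by 4.6 kcal/mol.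

The medium is the last thing varied here. Going from the gas phase to the SMD (solvation model based on density) continuum model of acetonitrile at B3LYP-D3(BJ)/def2-SVP, in electronic energy, moves the barrier, counted from the minimum at the reactant end of the path, by 0.2 kcal/mol, which counts as about the same. In the same way, going from the gas phase to a conductor-like polarizable continuum model of toluene at B3LYP-D3(BJ)/def2-SVP, in electronic energy, moves the barrier, counted from the minimum at the reactant end of the path, by 0.6 kcal/mol, which counts as about the same. A third continuum treatment completes the comparison: going from the gas phase to the SMD (solvation model based on density) continuum model of toluene at B3LYP-D3(BJ)/def2-SVP, in electronic energy, moves the barrier, counted from the minimum at the reactant end of the path, by 0.3 kcal/mol, which counts as about the same.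

What remains is where the step leads. The step has a reaction energy of -15.8 kcal/mol in electronic energy between the minima at the two ends of the path at B3LYP-D3(BJ)/def2-SVP in the gas phase. It also has a reaction energy of -20.6 kcal/mol in electronic energy between the minima at the two ends of the path at ωB97M-V/def2-TZVP//B3LYP-D3(BJ)/def2-SVP in the gas phase. The blind forecast of -32.0 kcal/mol for the reaction energy in electronic energy between the minima at the two ends of the path at ωB97M-V/def2-TZVP//B3LYP-D3(BJ)/def2-SVP in the gas phase came out 11.4 kcal/mol too low.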